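`CC(=O)[O:6][CH2:4][CH3:5]`

Ethyl acetate carries its acetyl group on the oxygen O6, O6 is bonded to the methylene carbon C4, and next to C4 stands the methyl carbon C5. The step as drawn is `CC(=O)[O:6][CH2:4][CH3:5]>>CC(=O)[O+:6]=[CH-:4].[CH4:5]`. The steps classed with this one are steps that start from one molecule, taken from two public data sets and computed anew; they share one pattern of bonds with it: a carbon-hydrogen bond forms, a carbon-carbon bond breaks, a carbon-hydrogen bond breaks and a carbon-oxygen single bond becomes a double bond. Membership goes by the changing bonds and by which of them share an atom, not by what else the molecule bears; the largest member has 10 non-hydrogen atoms.

The reactant `[CH3:5][CH2:4][O:6]C(C)=O` is a single ester molecule, and all four named atoms lie in its ethoxy part. C4 bears O6, C5, the named hydrogen H4 and one further hydrogen. C5 bears three hydrogens of its own beside its bond to C4. The acetyl carbon on the far side of O6 bears a carbonyl oxygen and a methyl group. In this step the C4-H4 bond breaks and the C5-H4 bond forms, which places H4 on C5. The C5-C4 bond breaks in the same step, and C5 with its four hydrogens stands apart as methane, `C`. The C4-O6 bond rises to a double bond. That double bond is what is new in the other product, `[CH-:4]=[O+:6]C(C)=O`: C4 now bears one hydrogen and a formal negative charge, and O6 bears a formal positive charge.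

In this class one molecule passes through the saddle point; its barriers here are measured from the minimum at the reactant end of the path, at B3LYP-D3(BJ)/def2-SVP, gas phase, on that level's own geometries and harmonic frequencies. No vibration is ever at rest; what all of them keep at absolute zero is the zero-point energy, and its change enters the barrier. This step's barrier goes from 92.4 kcal/mol in electronic energy to 86.8 kcal/mol with zero-point energy: by -5.6 kcal/mol. -4.3 kcal/mol is the median correction over 199 of the class's steps, and -5.3 kcal/mol to -3.2 kcal/mol holds four in five of them; the step told here lies under that range. To estimate a further step of this class, take 4.3 kcal/mol off its electronic barrier and expect to be within 1.1 kcal/mol, as for at least four in five counted steps. Here: 88.1 kcal/mol with the median correction, 86.8 kcal/mol by the calculation: 1.3 kcal/mol apart, outside the margin.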